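What could the forecaster see, and what not? It saw two reactants, `O[CH:7]=[O:5]` and `C=[CH:1][CH:3](C)[NH2:8]`, and two products, `[H]/[N:8]=[CH:3]/C` and `C=[CH:1][CH:7](O)[OH:5]`. It was told which bonds change, and it had no number from any calculation. The drawn structures say this much: C7-C1 forms and O5-H8 forms, while C1-C3 breaks and H8-N8 breaks. The reacting atoms H8, N8, C3, C1, C7 and O5 make a ring of six atoms at the transition state.

How high would the barrier be? The forecaster reasoned that a vinyl carbon handed from one carbon to another should cost much more than a hydrogen shift. It thought that the migrating carbon could not bridge well, and that the bond to be broken was strong and non-polar. The methyl group on C3, the nitrogen lone pair and the hydroxyl group on C7 were expected to help only slightly. Where would the saddle point sit? The forecaster argued that the bonds given up and the bonds won should roughly balance in energy, so that the transition state should be central. On that footing it expected C1-C3 to be clearly stretched, and it expected H8 to be about evenly shared between N8 and O5.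

Bond orders (Wiberg, IAO basis) and IAO charges are ours, at B3LYP-D3(BJ)/def2-SVP on the geometries of the RGD1 data set. The saddle point and the energies are that set's own: electronic energies at B3LYP-D3/TZVP in the gas phase, each side as the set optimised it, each molecule on its own. The set assigned the saddle point to this reaction with a trained classifier, and it reports no path followed from it at a DFT level.

What has to be known about the carbon transfer is the gap between C1 and C3. The optimised saddle point has C1-C3 measuring 2.04 Å at the transition state; the forecast of 2.12 Å for C1-C3 was 0.08 Å too long, which counts as a hit. Its partner in the transfer is the new carbon-carbon bond, and the geometry shows C7-C1 measuring 1.75 Å.

And where does the hydrogen stand? The same structure has O5-H8 measuring 1.61 Å, with H8-N8 measuring 1.05 Å. On the oxygen side of that hydrogen, the forecast of 1.28 Å for O5-H8 was 0.33 Å too short.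

Distances alone do not tell how much bonding has changed, which is a question for the bond orders. For the two carbon-carbon bonds: C7-C1 stands at 68% of its change in bond order, and C1-C3 stands at 55% of its change in bond order. For the two bonds to hydrogen: O5-H8 stands at 17% of its change in bond order, and H8-N8 stands at 20% of its change in bond order. Set carbon against hydrogen, and at the transition state, C7-C1 is further along than O5-H8, while C1-C3 is further along than H8-N8 at the transition state. How evenly do the four changes share the work? The analysis returns a synchronicity of 0.64 at the transition state. As for the average, the four forming and breaking bonds have made 40% of their change in bond order on average at the transition state. The blind forecast that the transition state would be central holds: the saddle point is central.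

What remains to be asked is the energy. Between the two sides the calculation finds a reaction energy of 19.6 kcal/mol. At this level, the reaction lies further uphill than the rough balance that the forecaster expected. The way back meets a reverse barrier above the separate products that comes to 33.4 kcal/mol. In the forward direction the saddle point stands at a barrier of 53.0 kcal/mol above the separate reactants; the blind forecast of 45.0 kcal/mol for the barrier was 8.0 kcal/mol too low.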